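In `Fc1cc(F)cc(-[c:7]2nc[cH:9][n:3][n:1]2)c1.FC(F)C[C:5]#[CH:2]>>Fc1cc(F)cc(-[c:7]2nc[cH:9][cH:2][c:5]2CC(F)F)c1.[N:3]#[N:1]`, the bonds to be made are C7-C5 and C9-C2, and the bonds to be broken are C7-N1 and N3-C9.

As drawn, from left to right, this step is a Diels-Alder reaction of a triazine or pyridazine with an alkyne in which dinitrogen leaves in the same kinetic step.

From the saddle point the path followed at this level leads down to the aromatic ring and dinitrogen and passes the bicyclic adduct's geometry without stopping at a minimum.

The left side holds two molecules. One of them, `Fc1cc(F)cc(-[c:7]2nc[cH:9][n:3][n:1]2)c1`, is a triazine: its six-membered ring runs from C7 through an unlabelled ring nitrogen and an unlabelled ring carbon bearing hydrogen to C9, and on through N3 and N1 back to C7. Two ring atoms separate C7 from C9 on either way round the ring, and the two ring nitrogens N1 and N3 are direct neighbours, each free of any substituent. C7 carries a phenyl ring with a fluorine at each of the two positions meta to the link, while C9 carries a hydrogen.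

The other molecule, `[CH:2]#[C:5]CC(F)F`, is an alkyne with a triple bond between C5 and C2. C2 carries a hydrogen, and C5 carries a methylene carbon, which in turn bears a difluoromethyl group.

The right side also holds two molecules. In `Fc1cc(F)cc(-[c:7]2nc[cH:9][cH:2][c:5]2CC(F)F)c1`, a pyridine, C5 and C2 occupy the ring positions that N1 and N3 held in the triazine, and C5-C2 is now a ring bond. The aryl-bearing C7 therefore stands next to C5 with its two-carbon fluorinated chain, and the hydrogen-bearing C9 stands next to the hydrogen-bearing C2. The second product, `[N:3]#[N:1]`, is dinitrogen, with N1 and N3 joined by a triple bond.

Reaction energies are differences between the separate, relaxed molecules of the two sides; the comparison is of electronic energies in the gas phase; only the level of the energy changes: the geometries are those of B3LYP-D3(BJ)/def2-SVP.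

The reaction energy of this step is -95.5 kcal/mol at M06-2X/def2-TZVP, -97.4 kcal/mol at ωB97M-V/def2-TZVP: a shift of -1.9 kcal/mol.

Among the 156 steps counted for this class, the shift has a median of -1.3 kcal/mol, eight of ten from -2.0 kcal/mol to -0.8 kcal/mol; this step is among those counted and lies inside that span.

For a further step of this class, the estimate of the reaction energy at ωB97M-V/def2-TZVP is the value at M06-2X/def2-TZVP less 1.3 kcal/mol, with a margin of 0.7 kcal/mol (how far the span above reaches from its median); the margin tells how well the one level can stand in for the other in this class, not how accurate either is.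

Applied to this step, the rule turns -95.5 kcal/mol into -96.8 kcal/mol (less 1.3 kcal/mol), where ωB97M-V/def2-TZVP gives -97.4 kcal/mol; 0.6 kcal/mol apart, inside the margin.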